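`C[CH2:4][CH:2]=O.O=C[CH2:8]O`

At the saddle point of this step you are looking at a ring of four reacting atoms, C2, C4, H8 and C8, and here is the reaction that holds them: `C[CH2:4][CH:2]=O.O=C[CH2:8]O>>O=C[CH:8](O)[CH:2]=O.C[CH3:4]`. What changes in this step is this: a carbon-carbon bond forms, a carbon-hydrogen bond forms, a carbon-carbon bond breaks and a carbon-hydrogen bond breaks; the class of this step holds steps that start from two molecules, taken from a public data set and computed anew, that share one pattern of such changes with it. Of a structure only the changing bonds, and which of them have an atom in common, decide on membership; 10 non-hydrogen atoms is the largest member's size. What are the two molecules you start from? One is propanal, `C[CH2:4][CH:2]=O`, and its partner is glycolaldehyde, `O=C[CH2:8]O`. Which atoms of propanal take part? C2 is the aldehyde carbon: it bears the carbonyl oxygen and one hydrogen, and it is bonded to C4. C4 is the methylene carbon, and it bears a methyl group and two hydrogens. And in glycolaldehyde? C8 bears a hydroxyl group, a formyl group, one hydrogen and H8, the hydrogen that reacts. What breaks? In propanal, C2-C4 breaks; in glycolaldehyde, C8-H8 breaks. What forms? C2-C8 forms between the two molecules, and H8-C4 forms as well. The new bond C2-C8 gives `O=C[CH:8](O)[CH:2]=O`, where C8 now bears two formyl groups beside its hydroxyl group and its hydrogen. The new bond H8-C4 gives ethane, `C[CH3:4]`, where C4 now bears the former H8 in place of C2. In this class two molecules meet at the saddle point; level, geometries and harmonic frequencies: B3LYP-D3(BJ)/def2-SVP; ideal gases, 298.15 K, 1 atm each; barriers count from the separated molecules. A Gibbs free energy of activation adds to the electronic barrier the changes in zero-point energy, thermal enthalpy and, times minus the temperature, entropy. For this step the calculation gives 71.7 kcal/mol in electronic energy and 82.2 kcal/mol in free energy: its correction is +10.5 kcal/mol. Two molecules become one unit at the saddle point, so free motion turns into vibration: the entropy term alone comes to +12.3 kcal/mol. In the 85 steps counted for this class the median correction is +9.8 kcal/mol, four in five from +8.4 kcal/mol to +11.1 kcal/mol; this step's correction lies inside that range. An estimate for a further step of the class: its electronic barrier and 9.8 kcal/mol on top, give or take 1.4 kcal/mol; at least four counted steps in five bear that out. On this step the rule predicts 81.5 kcal/mol, the calculation finds 82.2 kcal/mol, 0.7 kcal/mol away, inside the margin. With the geometries unchanged, a better level, ωB97M-V/def2-TZVP, gives this step an electronic barrier of 80.0 kcal/mol.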